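`Fc1ccc([C+]([CH:8]=[CH2:3])[CH:1]=[CH2:7])cc1>>Fc1ccc(C2=[CH:1][CH2:7][CH2:3][CH+:8]2)cc1` and `CC(C)(C)[C+]([CH:8]=[CH2:3])[CH:1]=[CH2:7]>>CC(C)(C)C1=[CH:1][CH2:7][CH2:3][CH+:8]1`.

As drawn, from left to right, either reaction is a 4 pi electrocyclic ring closure of a pentadienyl cation.

The 4-fluorophenyl member and the tert-butyl member differ in one group: the 4-fluorophenyl ring in the former, the tert-butyl group in the latter. Each reactant is an open-chain cation of five carbons, in the order C3, C8, a central unlabelled carbon, C1, C7. The central carbon bears the formal positive charge and the changed group, and it carries two vinyl arms: C8 with its end C3, and C1 with its end C7. C3-C7 forms, joining the two methylene ends of the chain. In the same step, C3-C8 drops to a single bond and C1-C7 drops to a single bond. No bond breaks as drawn. The changed group stands on neither atom of the new bond: it is attached to the central carbon, which is next to C1 and C8 and two bonds from C3 and from C7. Each product is a five-membered carbocycle. Its ring runs through the central carbon, C1, C7, C3 and C8. The central carbon, still bearing the changed group, is double-bonded to C1, and the formal positive charge stands on C8, making each product a cyclopentenyl cation.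

No structure is optimised anew for either level: the geometries are those of B3LYP-D3(BJ)/def2-SVP; the kind of energy and the medium stay the same throughout: electronic energy, in the gas phase; no lower barrier is named where the two lie within 1.0 kcal/mol; both members' barriers are counted from the reactant at its lowest located minimum.

The 4-fluorophenyl member comes to a barrier of 13.3 kcal/mol at M06-2X/def2-TZVP, the tert-butyl member to one of 7.6 kcal/mol, a gap of 5.7 kcal/mol with the tert-butyl member as the lower.

At ωB97M-V/def2-TZVP the barrier is 12.4 kcal/mol for the 4-fluorophenyl member and 6.7 kcal/mol for the tert-butyl member, a gap of 5.7 kcal/mol with the tert-butyl member as the lower.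

From M06-2X/def2-TZVP to ωB97M-V/def2-TZVP the 4-fluorophenyl member's barrier moves by -0.9 kcal/mol and the tert-butyl member's by -0.9 kcal/mol; the gap, the tert-butyl member's barrier less the 4-fluorophenyl member's, stays at -5.7 kcal/mol: unchanged to the tenth.

With 72 pairs of 38 reactions of this class counted, barriers move by 0.9 kcal/mol in the median, gaps by 0.2 kcal/mol, each taken without its sign; in eight of ten pairs the gap moves by 0.4 kcal/mol at most; taken over the 63 pairs whose gap is called at M06-2X/def2-TZVP: the same order at ωB97M-V/def2-TZVP in 61, the other order in none, too close to call in 2; this pair is one of those counted.

Turning to a further pair of the class, the gap at ωB97M-V/def2-TZVP is usually found within 0.4 kcal/mol of the gap at M06-2X/def2-TZVP; the barriers themselves move at least twice as far: 0.9 kcal/mol in the median against 0.2 kcal/mol; how true either level is lies outside these numbers.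

For this pair the gap's move is 0.0 kcal/mol: within the 0.4 kcal/mol that covers eight cases of ten; the pair's order holds: the tert-butyl member has the lower barrier at M06-2X/def2-TZVP and at ωB97M-V/def2-TZVP.

How often such an estimate holds was counted on some computed cases of the class; for further cases it may hold less often.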